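Notes on `CO[c:8]1o[cH:6][cH:2][cH:7]1.Fc1cc(F)cc(C[CH:9]=[O:4])c1>>CO[C@:8]12O[C@H:6]([CH:2]=[CH:7]1)[C@H:9](Cc1cc(F)cc(F)c1)[O:4]2`, reading the groups off the drawing. C8 carries the methoxy group and sits next to the ring oxygen of a five-membered ring. C6, the other carbon beside that ring oxygen, carries hydrogen. In the second molecule C9 is the aldehyde carbon, double-bonded to O4, and it bears a hydrogen and a methylene that leads to a difluorophenyl ring. Two bonds form: C6-C9 and C8-O4. C2-C7 rises to a double bond. C6-C2, C7-C8 and C9-O4 each drop to a single bond. At the transition state the reacting atoms form a ring of six atoms, endo.

As drawn, from left to right, this step is a hetero-Diels-Alder reaction of a diene with a heterodienophile.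

How high is the barrier of this step? From which starting point is it counted, and how far does the number move when the method or the surrounding medium changes?

One convention to fix: unless something else is named, an energy here is an electronic energy at ωB97M-V/def2-TZVP on geometries from B3LYP-D3(BJ)/def2-SVP in the gas phase and a barrier is counted from the separated molecules. On that footing the calculation arrives at a barrier of 12.3 kcal/mol at ωB97M-V/def2-TZVP//B3LYP-D3(BJ)/def2-SVP in the gas phase, in electronic energy, above the separated molecules.

The two molecules can also start from the complex they form, and that minimum is a starting point of its own. Counted that way, the same saddle point stands at a barrier of 18.0 kcal/mol at ωB97M-V/def2-TZVP//B3LYP-D3(BJ)/def2-SVP in the gas phase, in electronic energy, above the complex of the two partners. How far apart do the two zeros lie? Counted from the complex of the two partners the barrier in electronic energy at B3LYP-D3(BJ)/def2-SVP in the gas phase is 8.5 kcal/mol higher than counted from the separated molecules. The depth of the complex is no sharp number here: in a double-zeta basis close partners borrow each other's basis functions, and that lowers both the complex and the transition state by a few kcal/mol against the separated molecules.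

Next question: what happens to the number when the structures stay put and the functional and basis set change? Keeping the structures of the saddle point and of the minima on both sides as B3LYP-D3(BJ)/def2-SVP gave them, the barrier in electronic energy above the separated molecules in the gas phase is 8.9 kcal/mol at B3LYP-D3(BJ)/def2-SVP, 9.8 kcal/mol at M06-2X/6-31G(d), 9.5 kcal/mol at PBE0-D3(BJ)/def2-TZVP, 12.2 kcal/mol at ωB97X-D/6-311+G(d,p) and 12.3 kcal/mol at ωB97M-V/def2-TZVP.

Now the shifts, one method at a time. Set against B3LYP-D3(BJ)/def2-SVP, M06-2X/6-31G(d)//B3LYP-D3(BJ)/def2-SVP moves the barrier, counted from the separated molecules, by 0.9 kcal/mol: the two values count as about the same; both barriers are in electronic energy in the gas phase. Likewise, set against B3LYP-D3(BJ)/def2-SVP, PBE0-D3(BJ)/def2-TZVP//B3LYP-D3(BJ)/def2-SVP moves the barrier, counted from the separated molecules, by 0.6 kcal/mol: the two values count as about the same; both barriers are in electronic energy in the gas phase. The third comparison goes the same way: set against B3LYP-D3(BJ)/def2-SVP, ωB97X-D/6-311+G(d,p)//B3LYP-D3(BJ)/def2-SVP raises the barrier, counted from the separated molecules, by 3.3 kcal/mol; both barriers are in electronic energy in the gas phase.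

Then the medium, the last thing varied in these notes. On toluene, at B3LYP-D3(BJ)/def2-SVP, in electronic energy, a conductor-like polarizable continuum model of toluene in place of the gas phase raises the barrier, counted from the separated molecules, by 1.8 kcal/mol. Again on toluene, at B3LYP-D3(BJ)/def2-SVP, in electronic energy, the SMD (solvation model based on density) continuum model of toluene in place of the gas phase raises the barrier, counted from the separated molecules, by 2.0 kcal/mol. Switching to acetonitrile, at B3LYP-D3(BJ)/def2-SVP, in electronic energy, a conductor-like polarizable continuum model of acetonitrile in place of the gas phase raises the barrier, counted from the separated molecules, by 3.4 kcal/mol. And again on acetonitrile, at B3LYP-D3(BJ)/def2-SVP, in electronic energy, the SMD (solvation model based on density) continuum model of acetonitrile in place of the gas phase raises the barrier, counted from the separated molecules, by 3.5 kcal/mol.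

Where does the step lead?

The calculation ends the path with a 5.6 kcal/mol reaction energy at B3LYP-D3(BJ)/def2-SVP in the gas phase, in electronic energy, between the minima at the two ends of the path.

It also has a -0.8 kcal/mol reaction energy at ωB97M-V/def2-TZVP//B3LYP-D3(BJ)/def2-SVP in the gas phase, in electronic energy, between the minima at the two ends of the path.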